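`C[CH2:8][CH2:6][O:4]C=O`

On the left of the drawing stands propyl formate: C6 carries the ester oxygen O4, H6 and one further hydrogen, and its neighbour C8 carries a methyl group and two hydrogens. The step as drawn is `C[CH2:8][CH2:6][O:4]C=O>>O=C[O+:4]=[CH-:6].C[CH3:8]`. The bonds that change in this step: a carbon-hydrogen bond forms, a carbon-carbon bond breaks, a carbon-hydrogen bond breaks and a carbon-oxygen single bond becomes a double bond; the members of its class, steps that start from one molecule, drawn from two public data sets and recomputed here, share this pattern. For the class it counts which bonds change and which of them share an atom, nothing else in the molecule; no member has more than 10 non-hydrogen atoms. O4 links C6 to the formyl group, and the chain runs from C6 through C8 to the methyl carbon. Within this chain C6-H6 breaks and C8-H6 forms, with H6 passing from C6 to the neighbouring carbon C8. In the same step C8-C6 breaks, which cuts the chain between C6 and C8 and splits the one molecule into two. At the saddle point three of the four named atoms form a ring, and the other labelled atom lies outside it. One product is ethane, in which C8 bears the former H6, two further hydrogens and the methyl group. In the other product C6-O4 rises to a double bond; C6 bears one hydrogen and a negative charge, and O4 bears a positive charge and the formyl group. In this class one molecule passes through the saddle point; level, geometries and harmonic frequencies: B3LYP-D3(BJ)/def2-SVP, gas phase; both barriers count from the minimum at the reactant end of the path. Zero-point energy is what a molecule's vibrations keep at absolute zero; a barrier takes in its change from starting point to saddle point. With zero-point energy the barrier of this step reads 86.9 kcal/mol, in electronic energy 92.2 kcal/mol: they differ by the correction, -5.3 kcal/mol. 199 steps counted for the class: a median correction of -4.3 kcal/mol, four in five between -5.3 kcal/mol and -3.2 kcal/mol; this step's correction lies at the lower end of that range. With only the electronic barrier of a further step in hand: take off 4.3 kcal/mol, keep 1.1 kcal/mol as margin; at least four of five counted steps lay inside. Tried on this step: 92.2 kcal/mol with 4.3 kcal/mol taken off comes to 87.9 kcal/mol; the calculation gives 86.9 kcal/mol: 1.0 kcal/mol off, inside the margin.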